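`O=C(C(F)(F)F)[C:10]1=[CH:8][C@H:2]2[CH:5]=[CH:11][C@@H:4]1[CH2:1][CH2:3]2`

The trifluoroacetyl group sits on C10, which carries a double bond to C8 and a single bond to the bridgehead C4. C8 is joined to the second bridgehead, C2. The other double bond runs between C5 and C11, with C5 on C2 and C11 on C4. Two methylene carbons, C1 on C4 and C3 on C2, form the saturated bridge between the bridgeheads, and no substituent stands on them. The step as drawn is `O=C(C(F)(F)F)[C:10]1=[CH:8][C@H:2]2[CH:5]=[CH:11][C@@H:4]1[CH2:1][CH2:3]2>>O=C(C(F)(F)F)[c:10]1[cH:8][cH:2][cH:5][cH:11][cH:4]1.[CH2:1]=[CH2:3]`. As drawn, from left to right, this step is a retro-Diels-Alder loss of an alkene from a bicyclooctadiene to an arene. Two bonds break, C2-C3 and C4-C1. C1-C3 rises to a double bond, so C1 and C3 leave as ethylene, and the six remaining carbons, C10, C8, C2, C5, C11 and C4, make up the ring of the product that keeps the trifluoroacetyl group.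

The forecaster argued that the new benzene ring should outweigh the two isolated double bonds of the reactant, and that the reaction energy should be strongly negative. The forecaster reasoned that this stabilization would set in as the two bonds stretch. It concluded that the saddle point should come early and lie low. The trifluoroacetyl group was thought to stay outside the breaking bonds and to lower the barrier slightly at most.

The next question is how high the saddle point lies. Barriers are counted from the reactant at its lowest located minimum; unless something else is named they are given in electronic energy, in the gas phase, at ωB97M-V/def2-TZVP//B3LYP-D3(BJ)/def2-SVP. The climb to the saddle point comes out as a barrier in electronic energy above the reactant at its lowest located minimum at ωB97M-V/def2-TZVP//B3LYP-D3(BJ)/def2-SVP in the gas phase that comes to 35.4 kcal/mol. The blind forecast of 32.0 kcal/mol for the barrier in electronic energy above the reactant at its lowest located minimum at ωB97M-V/def2-TZVP//B3LYP-D3(BJ)/def2-SVP in the gas phase came out 3.4 kcal/mol too low.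

The bare electronic energy is the starting point for the other kinds of energy. With zero-point energy counted, the step shows a barrier in electronic energy with zero-point energy above the reactant at its lowest located minimum at ωB97M-V/def2-TZVP//B3LYP-D3(BJ)/def2-SVP in the gas phase that comes to 32.7 kcal/mol. Enthalpy comes next, as a barrier in enthalpy above the reactant at its lowest located minimum at ωB97M-V/def2-TZVP//B3LYP-D3(BJ)/def2-SVP in the gas phase that comes to 33.0 kcal/mol. The free energy of activation is the free-energy difference between the saddle point and the reactant, the quantity that enters the rate of the step. The harmonic treatment gives a barrier in free energy (harmonic, 1 atm) above the reactant at its lowest located minimum at ωB97M-V/def2-TZVP//B3LYP-D3(BJ)/def2-SVP in the gas phase that comes to 32.4 kcal/mol. Treating the low modes after Grimme gives a barrier in free energy (low modes after Grimme, 1 atm) above the reactant at its lowest located minimum at ωB97M-V/def2-TZVP//B3LYP-D3(BJ)/def2-SVP in the gas phase that comes to 32.4 kcal/mol. The standard state enters last, with a barrier in free energy (low modes after Grimme, 1 M) above the reactant at its lowest located minimum at ωB97M-V/def2-TZVP//B3LYP-D3(BJ)/def2-SVP in the gas phase that comes to 32.4 kcal/mol.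

The step leads on to its products. The path ends at a reaction energy of 1.6 kcal/mol in electronic energy between the minima at the two ends of the path at ωB97M-V/def2-TZVP//B3LYP-D3(BJ)/def2-SVP in the gas phase. The calculation also has a reaction energy of -3.9 kcal/mol in electronic energy between the minima at the two ends of the path at B3LYP-D3(BJ)/def2-SVP in the gas phase. The separated products show a reaction energy of 4.1 kcal/mol in electronic energy between the separate, relaxed molecules of the two sides at ωB97M-V/def2-TZVP//B3LYP-D3(BJ)/def2-SVP in the gas phase. On the energy of the whole step, the blind forecast of -35.0 kcal/mol for the reaction energy in electronic energy between the separate, relaxed molecules of the two sides at ωB97M-V/def2-TZVP//B3LYP-D3(BJ)/def2-SVP in the gas phase came out 39.1 kcal/mol too low.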